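`Cl[C:4]1=[CH:6][C@H:9](c2ccccc2)[N:5]=[N:1][CH2:8]1`

Notes to self, starting with what sits around the ring. A chlorine stands on C4, a phenyl group and one hydrogen on C9, one hydrogen on C6, and two hydrogens on C8. The step as drawn: `Cl[C:4]1=[CH:6][C@H:9](c2ccccc2)[N:5]=[N:1][CH2:8]1>>Cl[C:4](/[CH:6]=[CH:9]\c1ccccc1)=[CH2:8].[N:5]#[N:1]`. The step drawn here, read from left to right, is a retro-Diels-Alder loss of dinitrogen from a 3,6-dihydropyridazine to a diene.

The reactant is a six-membered ring of four carbons and two nitrogens. Going round it: C4, C6, C9, N5, N1, C8, and back to C4. It holds two double bonds, C4-C6 between carbons and N1-N5 between the nitrogens, and these two lie across the ring from each other. C9 is the one stereocentre as drawn. Each nitrogen is bonded to the other nitrogen and to one ring carbon, and carries no hydrogen: N5 is bonded to C9, N1 to C8. The two bonds that break are C9-N5 and C8-N1, and their carbon ends are unlike. C9 bears the phenyl group directly. C8 is a methylene, and its neighbour C4 bears the chlorine. Neither the chlorine nor the phenyl group takes part in a changing bond, and no bond forms between atoms that were unconnected.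

Breaking both bonds opens the ring and gives two molecules. N1-N5 rises from a double to a triple bond, and the pair ends as dinitrogen, each nitrogen bearing nothing else. The carbon chain that remains runs C8, C4, C6, C9. C4-C8 rises to a double bond, with C8 now a terminal methylene. C6-C4 drops to a single bond. C9-C6 rises to a double bond, drawn cis, with C4 and the phenyl group on the same side. C9 now bears that phenyl group and one hydrogen, and C4 keeps the chlorine on an inner carbon of the diene.

Gas phase, electronic energies, barriers from the reactant at its lowest located minimum; the geometries come from B3LYP-D3(BJ)/def2-SVP. This step's barrier is 9.5 kcal/mol at B3LYP-D3(BJ)/def2-SVP and 13.7 kcal/mol at ωB97M-V/def2-TZVP: it moves by +4.2 kcal/mol. In its class, 326 steps computed alike, the same change comes to +3.3 kcal/mol in the median and to between +2.5 kcal/mol and +4.4 kcal/mol in eight of ten: this step lies inside that span. In eight of ten or more of these steps the class's median, added to the barrier at B3LYP-D3(BJ)/def2-SVP, gave the barrier at ωB97M-V/def2-TZVP to within 1.1 kcal/mol: on a next step of the class computed alike allow for that much. Tried on this step: 12.8 kcal/mol expected, 13.7 kcal/mol found at ωB97M-V/def2-TZVP: off by 0.9 kcal/mol, inside the allowance.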